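As drawn, the diazo compound `CC[C:6](C)=[N+:9]=[N-:4]` carries an ethyl and a methyl group on its carbon C6, with N9 in the middle of the diazo unit and N4 at its end. The alkyne `[CH:2]#[C:8]C1CC1` has a cyclopropyl ring on C8 and only a hydrogen on C2. In the step considered, `CC[C:6](C)=[N+:9]=[N-:4].C1CC1[C:8]#[CH:2]>>CC[C@:6]1(C)[N:9]=[N:4][CH:2]=[C:8]1C1CC1`, the bonds C6-C8 and N4-C2 form, and the reacting atoms make up a ring of five atoms at the transition state. In the product `CC[C@:6]1(C)[N:9]=[N:4][CH:2]=[C:8]1C1CC1` the atom C6 bears four carbon or nitrogen neighbours and no hydrogen.

The forecaster reasoned that the alkyl groups on C6 would make the diazo compound a better nucleophile toward an alkyne that it thought only weakly polarised. It also reasoned that joining the two more substituted ends should be the more demanding connection, so that the barrier should lie above that of a simple pair. For the reaction energy the forecaster reasoned that two pi bonds would be exchanged for two sigma bonds and a high-energy diazo unit would be lost. It expected the release of energy to be limited because the quaternary C6 should block a shift to a pyrazole.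

A convention comes before any energy: energies are given in electronic energy at ωB97M-V/def2-TZVP//B3LYP-D3(BJ)/def2-SVP in the gas phase, unless something else is named, and a barrier is counted from the separated molecules. For this saddle point the calculation gives a 13.7 kcal/mol barrier in electronic energy above the separated molecules at ωB97M-V/def2-TZVP//B3LYP-D3(BJ)/def2-SVP in the gas phase. On the height of the climb, the blind forecast of 19.0 kcal/mol for the barrier in electronic energy above the separated molecules at ωB97M-V/def2-TZVP//B3LYP-D3(BJ)/def2-SVP in the gas phase lies 5.3 kcal/mol over the calculated value. The products lie at a reaction energy in electronic energy between the separate, relaxed molecules of the two sides at ωB97M-V/def2-TZVP//B3LYP-D3(BJ)/def2-SVP in the gas phase that comes to -60.6 kcal/mol. The blind forecast of -42.0 kcal/mol for the reaction energy in electronic energy between the separate, relaxed molecules of the two sides at ωB97M-V/def2-TZVP//B3LYP-D3(BJ)/def2-SVP in the gas phase lies 18.6 kcal/mol over the calculated value.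

The two partners also form a complex ahead of the saddle point, which offers a second starting point for the count. From there the same saddle point stands at a 17.2 kcal/mol barrier in electronic energy above the complex of the two partners at ωB97M-V/def2-TZVP//B3LYP-D3(BJ)/def2-SVP in the gas phase. At the level of the geometries, counted from the complex of the two partners the barrier in electronic energy at B3LYP-D3(BJ)/def2-SVP in the gas phase is 4.7 kcal/mol higher than counted from the separated molecules. The depth of the complex is no sharp number here: in a double-zeta basis close partners borrow each other's basis functions, and that lowers both the complex and the transition state by a few kcal/mol against the separated molecules.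

With the geometries kept fixed, the level can be exchanged: the barrier in electronic energy above the separated molecules in the gas phase, always with the saddle point and the minima on both sides as optimised at B3LYP-D3(BJ)/def2-SVP, comes to 10.8 kcal/mol at B3LYP-D3(BJ)/def2-SVP, 17.5 kcal/mol at B3LYP/6-31G(d), 12.6 kcal/mol at M06-2X/6-31G(d), 13.8 kcal/mol at ωB97X-D/6-311+G(d,p) and 13.7 kcal/mol at ωB97M-V/def2-TZVP. Against the geometry's own level, going from B3LYP-D3(BJ)/def2-SVP to B3LYP/6-31G(d)//B3LYP-D3(BJ)/def2-SVP, in electronic energy in the gas phase, raises the barrier, counted from the separated molecules, by 6.8 kcal/mol. For another functional, going from B3LYP-D3(BJ)/def2-SVP to M06-2X/6-31G(d)//B3LYP-D3(BJ)/def2-SVP, in electronic energy in the gas phase, raises the barrier, counted from the separated molecules, by 1.8 kcal/mol. In the same comparison, going from B3LYP-D3(BJ)/def2-SVP to ωB97X-D/6-311+G(d,p)//B3LYP-D3(BJ)/def2-SVP, in electronic energy in the gas phase, raises the barrier, counted from the separated molecules, by 3.0 kcal/mol.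

The medium is the remaining setting. For acetonitrile, going from the gas phase to a conductor-like polarizable continuum model of acetonitrile at B3LYP-D3(BJ)/def2-SVP, in electronic energy, raises the barrier, counted from the separated molecules, by 1.3 kcal/mol, and going from the gas phase to the SMD (solvation model based on density) continuum model of acetonitrile at B3LYP-D3(BJ)/def2-SVP, in electronic energy, raises the barrier, counted from the separated molecules, by 1.4 kcal/mol. For toluene, going from the gas phase to a conductor-like polarizable continuum model of toluene at B3LYP-D3(BJ)/def2-SVP, in electronic energy, moves the barrier, counted from the separated molecules, by 0.8 kcal/mol, which counts as about the same, while going from the gas phase to the SMD (solvation model based on density) continuum model of toluene at B3LYP-D3(BJ)/def2-SVP, in electronic energy, raises the barrier, counted from the separated molecules, by 1.5 kcal/mol.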